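Read the drawing for what sits on each reacting atom: `c1ccc([C:2]#[N+:7][CH2-:9])cc1.c1cc([C:8]#[CH:6])ccn1>>c1ccc([C:2]2=[N:7][CH2:9][C:8](c3ccncc3)=[CH:6]2)cc1`. As drawn, from left to right, this step is a 1,3-dipolar cycloaddition of a nitrile ylide to an alkyne.

The nitrile ylide `[CH2-:9][N+:7]#[C:2]c1ccccc1` is built on a chain of three atoms: C2, N7 and C9. C2 carries the phenyl group and has a triple bond to N7. N7 bears the formal positive charge and has no substituent beyond its two chain neighbours. C9 is a methylene end with two hydrogens and the formal negative charge, joined to N7 by a single bond as drawn. The alkyne `[CH:6]#[C:8]c1ccncc1` is a terminal one. C6 carries one hydrogen, and C8 carries a pyridine ring, attached through the ring carbon opposite the ring nitrogen. That nitrogen takes no part in the drawn change: none of its bonds is made or broken, and the same goes for the bonds of the phenyl ring.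

Two bonds form, and they join the ends of the chain to the two alkyne carbons. C2-C6 forms between the carbon with the phenyl group and the carbon with the hydrogen. C9-C8 forms between the methylene end and the carbon with the pyridine ring. C6-C8, a triple bond as drawn, drops to a double bond, and so does C2-N7. The product `[CH:6]1=[C:8](c2ccncc2)[CH2:9][N:7]=[C:2]1c1ccccc1` has a new five-membered ring of C2, N7, C9, C8 and C6, with both formal charges gone; the phenyl group stays on C2, the pyridine ring stays on C8, and C9 is now a ring methylene between N7 and C8.

Barriers from the separated molecules, in electronic energy, in the gas phase, on geometries optimised at B3LYP-D3(BJ)/def2-SVP. At B3LYP/def2-SVP this step's barrier is 8.8 kcal/mol, at B3LYP-D3(BJ)/def2-SVP 2.4 kcal/mol: a move by -6.4 kcal/mol. Its class, 31 steps computed alike, has a median of -6.4 kcal/mol for that change, with eight of ten from -11.5 kcal/mol to -5.6 kcal/mol: this step lies inside that span. In eight of ten or more of these steps the class's median, added to the barrier at B3LYP/def2-SVP, gave the barrier at B3LYP-D3(BJ)/def2-SVP to within 5.1 kcal/mol: on a next step of the class computed alike allow for that much. On this step itself 8.8 kcal/mol with the median added gives 2.4 kcal/mol, 0.0 kcal/mol from the 2.4 kcal/mol at B3LYP-D3(BJ)/def2-SVP: within that allowance; without the median added the miss is 6.4 kcal/mol; this step is one of the 31 steps counted.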